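`O=[N+]([O-])c1cccc([N:2]=[N+:4]=[N-:3])c1.COC(=O)C[C:7]#[CH:6]>>COC(=O)C[c:7]1[n:2](-c2cccc([N+](=O)[O-])c2)[n:4][n:3][cH:6]1`

`N#CC[N:2]=[N+:4]=[N-:3].COC(=O)C[C:7]#[CH:6]>>COC(=O)C[c:7]1[n:2](CC#N)[n:4][n:3][cH:6]1`

The two reactions shown share their class: either one, taken from left to right as drawn, is a 1,3-dipolar cycloaddition of an azide to an alkyne.

Same in both: the alkyne, with C6 as its terminal carbon, still carrying hydrogen, and C7 carrying a methylene that leads on to a methyl ester. Same too: the azide chain, with N2 as the nitrogen that bears the substituent, N4 as the central nitrogen with the positive formal charge, and N3 as the terminal nitrogen with the negative formal charge. The left-hand side of each reaction is two separate molecules, an organic azide and the alkyne. The right-hand side is one molecule, built around a five-membered ring of C7, N2, N4, N3 and C6.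

New on the right, in both members: the bonds N2-C7 and N3-C6, which close that ring. Gone: the triple bond C7-C6 and the double bond N2-N4 as drawn, each now a ring bond, and the formal charges on N4 and N3. Every pair of atoms bonded on the left is still bonded on the right.

The one changed group is the substituent on N2. The 3-nitrophenyl member has a benzene ring joined to N2 through one of its carbons, with the nitro group meta to that carbon. The cyanomethyl member has a methylene carbon on N2, and that carbon bears the cyano group. On the left, either group sits directly on N2, an atom whose bonds change. On the right it sits on the same atom, now a ring nitrogen bonded to C7. The nitro and cyano groups themselves stand further off, separated from N2 by the carbons of their substituents.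

The four reaction energies are electronic energies, computed for the gas phase; right-hand side less left-hand side, taken between the separate, relaxed molecules of the two sides: that is either member's reaction energy; the structures of reactants and products were optimised once, at B3LYP-D3(BJ)/def2-SVP, and both levels use them; lower means more negative or less positive, and a lower member is named only where the two differ by more than 1.0 kcal/mol.

At M06-2X/def2-TZVP the reaction energy of the 3-nitrophenyl member is -68.8 kcal/mol and that of the cyanomethyl member -74.9 kcal/mol; the difference comes to 6.1 kcal/mol, and the lower value belongs to the cyanomethyl member.

At ωB97M-V/def2-TZVP, -73.2 kcal/mol is computed as the reaction energy of the 3-nitrophenyl member, -78.2 kcal/mol as that of the cyanomethyl member; the cyanomethyl member's reaction energy is the lower of the two, by 5.0 kcal/mol.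

The cyanomethyl member's reaction energy less the 3-nitrophenyl member's equals the energy of an exchange on paper, in which the cyanomethyl member's reaction runs forwards and the 3-nitrophenyl member's backwards.

As the level changes, the 3-nitrophenyl member's reaction energy shifts by -4.4 kcal/mol, the cyanomethyl member's by -3.3 kcal/mol; with its sign, the difference is -6.1 kcal/mol before and -5.0 kcal/mol after the change, 1.1 kcal/mol apart.

For 697 counted pairs from 504 reactions of the class, 0.2 kcal/mol is the median size of a difference's change, 3.5 kcal/mol that of a reaction energy's shift; in eight pairs out of ten the change is 0.4 kcal/mol or less; of 469 pairs with a lower member at M06-2X/def2-TZVP, that member is still the lower at ωB97M-V/def2-TZVP in 432, the other one in none, and the call is too close in 37; the pairs counted for the class include this pair.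

Given a further pair from this class, the difference at ωB97M-V/def2-TZVP can be put equal to the one at M06-2X/def2-TZVP, a rule that is off by 0.4 kcal/mol or less eight times out of ten; the lower member stays the lower in 432 of 469 pairs that can be ranked; for a single reaction energy the median shift is 3.5 kcal/mol: at least twice a difference's 0.2 kcal/mol; what is measured is the change of level, not the error of either level.

The rule, applied to this pair, misses by 1.1 kcal/mol, outside the 0.4 kcal/mol allowed; and the cyanomethyl member keeps the lower reaction energy from M06-2X/def2-TZVP to ωB97M-V/def2-TZVP.

How often such an estimate holds was counted on some computed cases of the class; for further cases it may hold less often.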